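`[CH:1]#[N+:6][NH-:3].C/[CH:4]=[CH:2]/C#N`

I start with the ring. Five atoms take part: C1, N6 and N3 from `[CH:1]#[N+:6][NH-:3]`, C2 and C4 from `C/[CH:4]=[CH:2]/C#N`. At the saddle point these reacting atoms form a ring of five.

Now the connections. C1 is the carbon end of the three-atom partner and carries one hydrogen. N6 sits in the middle with the positive formal charge. N3 is the other end, with one hydrogen and the negative formal charge. In the alkene, C2 bears the cyano group and C4 bears the methyl group.

Which ends meet? I read the product, `C[C@@H:4]1[NH:3][N:6]=[CH:1][C@H:2]1C#N`. C1 is joined to C2 there, so C1-C2 forms. N3 is joined to C4, so N3-C4 forms. Two new bonds, then, and nothing breaks outright. C2-C4 drops to a single bond. C1-N6 is drawn triple at the start and double in the product. Both formal charges are gone in the product. The methyl and cyano groups end up on neighbouring ring carbons.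

That settles the step. All of it happens in one reaction step, through one saddle point. That saddle point and the minima on both sides were optimised once. Every further level is a single point on those structures.

Now I need an energy, and I fix the convention before I quote one. Here the level is B3LYP-D3(BJ)/def2-SVP in the gas phase and the energies are given in electronic energy, unless something else is named; a barrier is counted from the separated molecules.

How high is the barrier at the geometry's own level? What do the other two levels give for it? I take them by name, keeping the method and changing the basis set, then changing the method as well. For this cycloaddition, with the saddle point and the minima on both sides kept as optimised at B3LYP-D3(BJ)/def2-SVP, the barrier in electronic energy above the separated molecules in the gas phase comes to 3.6 kcal/mol at B3LYP-D3(BJ)/def2-SVP, 6.0 kcal/mol at B3LYP-D3(BJ)/def2-TZVP and 6.6 kcal/mol at ωB97M-V/def2-TZVP.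

How does the basis set change show as a shift? For this saddle point, set against B3LYP-D3(BJ)/def2-SVP, B3LYP-D3(BJ)/def2-TZVP//B3LYP-D3(BJ)/def2-SVP raises the barrier, counted from the separated molecules, by 2.4 kcal/mol, both in electronic energy in the gas phase.

And the remaining level? Here, set against B3LYP-D3(BJ)/def2-SVP, ωB97M-V/def2-TZVP//B3LYP-D3(BJ)/def2-SVP raises the barrier, counted from the separated molecules, by 3.0 kcal/mol, both in electronic energy in the gas phase.

What about the reaction energy? I go in the same order. At the geometry's own level the ring closure has a reaction energy of -58.7 kcal/mol in electronic energy between the separate, relaxed molecules of the two sides at B3LYP-D3(BJ)/def2-SVP in the gas phase. Next comes a reaction energy of -52.9 kcal/mol in electronic energy between the separate, relaxed molecules of the two sides at B3LYP-D3(BJ)/def2-TZVP//B3LYP-D3(BJ)/def2-SVP in the gas phase. The list ends with a reaction energy of -64.8 kcal/mol in electronic energy between the separate, relaxed molecules of the two sides at ωB97M-V/def2-TZVP//B3LYP-D3(BJ)/def2-SVP in the gas phase.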